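`COC(=O)C[N+:5](=[CH2:6])[O-:3].N#C/[CH:4]=[CH:9]\C#N>>COC(=O)C[N:5]1[CH2:6][C@@H:4](C#N)[C@@H:9](C#N)[O:3]1`

`CC[N+:5](=[CH2:6])[O-:3].N#C/[CH:4]=[CH:9]\C#N>>CC[N:5]1[CH2:6][C@H:4](C#N)[C@H:9](C#N)[O:3]1`

Taken from left to right as drawn, each of the two reactions is a 1,3-dipolar cycloaddition of a nitrone to an alkene.

In the (methoxycarbonyl)methyl member and the ethyl member alike, the left-hand side holds the same alkene, with one cyano group on C4 and one on C9, beside a nitrone. In that nitrone, N5 carries a positive charge, a double bond to the methylene carbon C6 and a single bond to O3, and O3 carries a negative charge. The right-hand side of each reaction is one molecule with no formal charges: a five-membered ring made of N5, C6, C4, C9 and O3. Two bonds are new there, C6-C4 and O3-C9. The C6-N5 double bond drops to a single bond, and the C4-C9 double bond drops to a single bond. No pair of bonded atoms comes apart. The one group that is changed is the group on N5: a (methoxycarbonyl)methyl group in the (methoxycarbonyl)methyl member, an ethyl group in the ethyl member. On the left-hand side it stands directly on the nitrogen of the C6-N5 double bond. On the right-hand side it stands on the same atom, now a ring nitrogen, outside the ring. In the (methoxycarbonyl)methyl group, a methylene carbon lies between N5 and the ester part.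

Gas phase and electronic energy are common to the four reaction energies; a reaction energy is, for both members, the difference between the separate, relaxed molecules of the two sides, left-hand side subtracted from right-hand side; a difference of 1.0 kcal/mol or less is too close to call; above that, the lower reaction energy is the more negative or less positive one; at neither level is a structure relaxed again: reactants and products stand as optimised at B3LYP-D3(BJ)/def2-SVP.

Taken at M06-2X/def2-TZVP, the reaction energy is -33.3 kcal/mol in the (methoxycarbonyl)methyl member's case and -28.8 kcal/mol in the ethyl member's: a difference of 4.5 kcal/mol, and the (methoxycarbonyl)methyl member lies lower.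

At ωB97M-V/def2-TZVP, -34.6 kcal/mol is computed as the reaction energy of the (methoxycarbonyl)methyl member, -30.4 kcal/mol as that of the ethyl member: a difference of 4.2 kcal/mol, and the (methoxycarbonyl)methyl member lies lower.

On paper, the ethyl member's reaction forwards and the (methoxycarbonyl)methyl member's backwards add up to an exchange, whose energy is the ethyl member's reaction energy less the (methoxycarbonyl)methyl member's.

Putting ωB97M-V/def2-TZVP in place of M06-2X/def2-TZVP shifts the (methoxycarbonyl)methyl member's reaction energy by -1.3 kcal/mol and the ethyl member's by -1.6 kcal/mol; with its sign, the difference is +4.5 kcal/mol before and +4.2 kcal/mol after the change, 0.3 kcal/mol apart.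

In this class, where 534 pairs of 643 reactions are counted, one reaction energy shifts by 1.7 kcal/mol and a pair's difference by 0.3 kcal/mol (median sizes); in eight pairs out of ten the difference changes by 0.6 kcal/mol at most; a lower member can be named at M06-2X/def2-TZVP in 381 pairs: at ωB97M-V/def2-TZVP the same member is lower in 357, the other in none, and the call is too close in 24; this pair is one of the pairs counted for the class.

If a pair is a new one of this class, estimate the difference at ωB97M-V/def2-TZVP by the one at M06-2X/def2-TZVP; eight times out of ten the two lie within 0.6 kcal/mol; the ranking is kept in 357 of 381 ranked pairs; for a single reaction energy the median shift is 1.7 kcal/mol: at least twice a difference's 0.3 kcal/mol; what is measured is the change of level, not the error of either level.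

Carried over unchanged, this pair's difference would be off by 0.3 kcal/mol, within the 0.6 kcal/mol allowed; at M06-2X/def2-TZVP as at ωB97M-V/def2-TZVP, the lower reaction energy belongs to the (methoxycarbonyl)methyl member.

How often such an estimate holds was counted on some computed cases of the class; for further cases it may hold less often.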